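Start with what sits around the reacting atoms in `C1CC1[NH2+:7][BH3-:1].C[C@H](Br)[CH:6]=[O:5]>>C1CC1[NH:7][BH2:1].C[C@H](Br)[CH2:6][OH:5]`. On the left, N7 carries a cyclopropyl group, the hydrogen H7 and the boron B1, while B1 carries H1 and two further hydrogens. As drawn, N7 has a formal positive charge and B1 a formal negative one, and on the right neither atom has a formal charge. In the aldehyde, O5 is double-bonded to C6, and C6 is attached to a carbon bearing a bromine and a methyl group. That carbon is a stereocentre, and none of its bonds are among those that change.

As drawn, from left to right, this step is a transfer of two hydrogens from an amine borane to a carbonyl group. Partner A is `[BH3-:1][NH2+:7]C1CC1`, which bears H1, B1, N7 and H7, and partner B is `C[C@H](Br)[CH:6]=[O:5]`, which bears O5 and C6.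

Reading the two sides against each other, two bonds have to form, H7-O5 and H1-C6, and two have to break, H7-N7 and B1-H1. H1 moves from B1 to C6, and H7 moves from N7 to O5. C6-O5 drops to a single bond, and the right-hand side shows an alcohol.

The forecaster reasoned that the bromine would make C6 more electrophilic and would lower the barrier somewhat. The forecaster thought the methyl and cyclopropyl groups would change little. The forecaster judged that the reacting atoms would still have to be organised into a ring and that B1-H1 would be a strong bond to break. It expected these costs to set the barrier above the complex.

A word on terms before going on to the transition state: bond orders are Wiberg bond orders in the IAO basis and charges are IAO charges, at B3LYP-D3(BJ)/def2-SVP.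

The forecaster pictured the hydride transfer as the more developed part of the transition state. It expected B1-H1 to be clearly stretched and H7-N7 to be stretched less. The forecaster reasoned that O5 would become basic only once it picked up negative charge from the arriving hydride. It concluded that B1-H1 would be further along than H7-N7.

Now for the transition state itself. The optimised structure has H7-O5 at 1.48 Å and H1-C6 at 1.42 Å and H7-N7 at 1.10 Å and B1-H1 at 1.34 Å at the transition state. For comparison, the starting geometry has H7-N7 at 1.03 Å at the reactant end of the path and B1-H1 at 1.23 Å. On the bond to H7, the blind forecast of 1.17 Å for H7-N7 at the transition state came out 0.07 Å too long, which counts as a hit. The forecast of 1.38 Å for B1-H1 came out 0.04 Å too long, which counts as a hit.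

How far has each breaking bond come? B1-H1 has covered 43% of the way to its product bond order, and H7-N7 has covered 21% of the way to its product bond order. The blind forecast that B1-H1 would be further along than H7-N7 at the transition state holds: at the transition state, B1-H1 is further along than H7-N7.

Turning to the two bonds that form, H1-C6 has covered 40% of the way to its product bond order at the transition state, and H7-O5 has covered 21% of the way to its product bond order. Along the path H7-O5 and H7-N7 change together. On average the four forming and breaking bonds stand at 31% of their change in bond order at the transition state, and this is an early transition state. The path has a single stage.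

Which partner gives electrons? Partner A has given up 0.28 e of charge at the transition state, and partner B has taken up 0.28 e of charge at the transition state. On the orbital side, the gap from the HOMO of partner A to the LUMO of partner B at B3LYP-D3(BJ)/def2-SVP, 5.6 eV, is smaller than the gap from the HOMO of partner B to the LUMO of partner A at B3LYP-D3(BJ)/def2-SVP, 8.1 eV.

Next comes the height of the climb. What follows is free energy (low modes after Grimme, 1 M) at ωB97M-V/def2-TZVP on geometries from B3LYP-D3(BJ)/def2-SVP in the gas phase, with each barrier counted from the complex of the two partners, wherever nothing else is named. The calculation finds a barrier of 12.7 kcal/mol in free energy (low modes after Grimme, 1 M) above the complex of the two partners at ωB97M-V/def2-TZVP//B3LYP-D3(BJ)/def2-SVP in the gas phase. The blind forecast of 22.0 kcal/mol for the barrier in free energy (low modes after Grimme, 1 M) above the complex of the two partners at ωB97M-V/def2-TZVP//B3LYP-D3(BJ)/def2-SVP in the gas phase came out 9.3 kcal/mol too high.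

What does it cost to bend each partner into its shape at the saddle point? The electronic distortion energy of partner A at B3LYP-D3(BJ)/def2-SVP in the gas phase, 13.7 kcal/mol, and that of partner B, 13.9 kcal/mol, are about the same. Against that cost stands an electronic interaction energy of -31.4 kcal/mol between the two distorted partners at the transition state at B3LYP-D3(BJ)/def2-SVP in the gas phase.

Where does the step end? The calculation puts it at a reaction energy of -17.5 kcal/mol in free energy (low modes after Grimme, 1 M) between the minima at the two ends of the path at ωB97M-V/def2-TZVP//B3LYP-D3(BJ)/def2-SVP in the gas phase.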